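`Br[C:3]([CH:2]=[CH2:5])=[CH2:7].FC(F)(F)[CH:1]=[O:4]>>FC(F)(F)[C@@H:1]1[CH2:5][CH:2]=[C:3](Br)[CH2:7][O:4]1`

`Br[C:3]([CH:2]=[CH2:5])=[CH2:7].C[CH:1]=[O:4]>>C[C@H:1]1[CH2:5][CH:2]=[C:3](Br)[CH2:7][O:4]1`

The two reactions drawn here belong to one class: read from left to right, each is a hetero-Diels-Alder reaction of a diene with a heterodienophile.

The single change between the two structures is the group on C1 of the aldehyde: the trifluoromethyl member carries a trifluoromethyl group there, and the methyl member carries a methyl group. The heterodienophile of the trifluoromethyl member is trifluoroacetaldehyde, that of the methyl member acetaldehyde; in each, C1 is double-bonded to the oxygen O4 and bears one hydrogen. Both members share the diene, a bromobutadiene with the carbon chain C5, C2, C3, C7, double bonds at C5-C2 and C3-C7, and the bromine on the inner carbon C3. In both members, two bonds form: C5-C1 joins one end of the diene to the aldehyde carbon, and C7-O4 joins the other end to the oxygen. No bond breaks as drawn. C5-C2 drops to a single bond, C3-C7 drops to a single bond, C1-O4 drops to a single bond, and C2-C3 rises to a double bond. The varied group sits directly on C1, an atom of the new bond C5-C1. Each product is a dihydropyran, a six-membered ring of O4, C1, C5, C2, C3 and C7. Its one double bond, C2-C3, bears the bromine on C3, and the varied group stands on C1, next to the ring oxygen.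

The energies at both levels rest on the geometries optimised at B3LYP-D3(BJ)/def2-SVP; all barriers here are electronic energies in the gas phase; the two barriers have the same kind of zero: the separated molecules; gaps of 1.0 kcal/mol or less are left uncalled. The trifluoromethyl member comes to a barrier of 19.5 kcal/mol at M06-2X/def2-TZVP, the methyl member to one of 28.5 kcal/mol; between the two lies a gap of 9.0 kcal/mol, the trifluoromethyl member being the lower. The trifluoromethyl member's barrier stands at 19.8 kcal/mol and the methyl member's at 28.8 kcal/mol at ωB97M-V/def2-TZVP; between the two lies a gap of 9.0 kcal/mol, the trifluoromethyl member being the lower. The change from M06-2X/def2-TZVP to ωB97M-V/def2-TZVP moves the trifluoromethyl member's barrier by +0.3 kcal/mol and the methyl member's by +0.3 kcal/mol; the gap, the methyl member's barrier less the trifluoromethyl member's, stays at +9.0 kcal/mol: unchanged to the tenth. For the 527 pairs counted in this class, which 530 reactions make up, barriers move by 0.5 kcal/mol in the median, gaps by 0.2 kcal/mol, each taken without its sign; in eight of ten pairs the gap moves by 0.4 kcal/mol at most; of the 379 pairs whose gap is called at M06-2X/def2-TZVP, the order at ωB97M-V/def2-TZVP is the same in 361, the reverse in none and too close to call in 18; this pair is one of those counted. With a further pair of the class in view, the gap at ωB97M-V/def2-TZVP is estimated as the gap at M06-2X/def2-TZVP, plus or minus 0.4 kcal/mol in eight cases of ten; the barriers themselves move at least twice as far: 0.5 kcal/mol in the median against 0.2 kcal/mol; the 0.4 kcal/mol comes from the spread of the gaps' moves and says nothing of the error of either level. With 0.0 kcal/mol, the move of this pair's gap lies within the allowance of 0.4 kcal/mol; the trifluoromethyl member has the lower barrier at M06-2X/def2-TZVP and at ωB97M-V/def2-TZVP alike: the order holds.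

How often such an estimate holds was counted on some computed cases of the class; for further cases it may hold less often.

Each member's transition state is the exo one; the endo paths are not compared here.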